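Look at the starting material, `COC[C@@:8]1([O:3][C:4](SC)=[S:2])CCC[CH2:6]1`. C8 is a carbon of a five-membered ring, and it carries a methoxymethyl group and the oxygen O3. O3 is bonded to C4, and C4 bears the doubly bonded sulfur S2 and a methylthio group. Right next to C8 in the ring stands C6, with the hydrogen H6 on it. What do you get if that hydrogen reaches the sulfur? Here is the step as drawn: `COC[C@@:8]1([O:3][C:4](SC)=[S:2])CCC[CH2:6]1>>COC[C:8]1=[CH:6]CCC1.CS[C:4](=[O:3])[SH:2]`. The step drawn here, read from left to right, is a Chugaev elimination.

Which bonds change? H6-C6 breaks, C8-O3 breaks and H6-S2 forms. In the drawn products, C6-C8 rises to a double bond, O3-C4 rises to a double bond and C4-S2 drops to a single bond. Two molecules come out: `COC[C:8]1=[CH:6]CCC1`, which keeps the ring and the methoxymethyl group, and `CS[C:4](=[O:3])[SH:2]`, which now holds the former H6 on S2. At the saddle point the reacting atoms form a ring of six atoms: H6, S2, C4, O3, C8 and C6. The saddle point and the minima on both sides were optimised at B3LYP-D3(BJ)/def2-SVP in the gas phase; each other level in this case is a single point on those geometries. How high is this barrier, and how far does the number differ from level to level? First the convention: unless something else is named, barriers are counted from the reactant at its lowest located minimum and given in electronic energy, in the gas phase, at B3LYP-D3(BJ)/def2-SVP.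

Take the shifts one level at a time. With B3LYP-D3(BJ)/def2-SVP as the reference, M06-2X/def2-TZVP//B3LYP-D3(BJ)/def2-SVP gives a barrier, counted from the reactant at its lowest located minimum, that is 8.5 kcal/mol higher, in electronic energy in the gas phase. What does the next level do? With B3LYP-D3(BJ)/def2-SVP as the reference, ωB97M-V/def2-TZVP//B3LYP-D3(BJ)/def2-SVP gives a barrier, counted from the reactant at its lowest located minimum, that is 6.6 kcal/mol higher, in electronic energy in the gas phase. Now come three levels that share one functional and differ in basis set. With B3LYP-D3(BJ)/def2-SVP as the reference, ωB97X-D/6-311+G(d,p)//B3LYP-D3(BJ)/def2-SVP gives a barrier, counted from the reactant at its lowest located minimum, that is 3.7 kcal/mol higher, in electronic energy in the gas phase. And with the second basis set? With B3LYP-D3(BJ)/def2-SVP as the reference, ωB97X-D/def2-SVP//B3LYP-D3(BJ)/def2-SVP gives a barrier, counted from the reactant at its lowest located minimum, that is 6.7 kcal/mol higher, in electronic energy in the gas phase. The third one? With B3LYP-D3(BJ)/def2-SVP as the reference, ωB97X-D/def2-TZVP//B3LYP-D3(BJ)/def2-SVP gives a barrier, counted from the reactant at its lowest located minimum, that is 4.9 kcal/mol higher, in electronic energy in the gas phase.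

What are the barriers themselves, taken in the same order and starting from the geometry's own level? The barrier in electronic energy above the reactant at its lowest located minimum in the gas phase, always with the saddle point and the minima on both sides as optimised at B3LYP-D3(BJ)/def2-SVP, comes to 27.6 kcal/mol at B3LYP-D3(BJ)/def2-SVP, 36.1 kcal/mol at M06-2X/def2-TZVP, 34.2 kcal/mol at ωB97M-V/def2-TZVP, 31.3 kcal/mol at ωB97X-D/6-311+G(d,p), 34.3 kcal/mol at ωB97X-D/def2-SVP and 32.5 kcal/mol at ωB97X-D/def2-TZVP.

Now compare the two sides of the step, in that order of levels again. You start with a 12.7 kcal/mol reaction energy in electronic energy between the separate, relaxed molecules of the two sides at B3LYP-D3(BJ)/def2-SVP in the gas phase. Next stands a 10.7 kcal/mol reaction energy in electronic energy between the separate, relaxed molecules of the two sides at M06-2X/def2-TZVP//B3LYP-D3(BJ)/def2-SVP in the gas phase, and then a 10.1 kcal/mol reaction energy in electronic energy between the separate, relaxed molecules of the two sides at ωB97M-V/def2-TZVP//B3LYP-D3(BJ)/def2-SVP in the gas phase. The three levels that share one functional give a 9.6 kcal/mol reaction energy in electronic energy between the separate, relaxed molecules of the two sides at ωB97X-D/6-311+G(d,p)//B3LYP-D3(BJ)/def2-SVP in the gas phase, a 13.7 kcal/mol reaction energy in electronic energy between the separate, relaxed molecules of the two sides at ωB97X-D/def2-SVP//B3LYP-D3(BJ)/def2-SVP in the gas phase and a 7.7 kcal/mol reaction energy in electronic energy between the separate, relaxed molecules of the two sides at ωB97X-D/def2-TZVP//B3LYP-D3(BJ)/def2-SVP in the gas phase.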